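`C[CH2:9][C@H:8](C(F)(F)F)[O:6][C:4](C)=[O:3]`

Look at the bonds that have to be made and broken: H9-O3 has to form, and H9-C9 and C8-O6 have to break, in this reaction: `C[CH2:9][C@H:8](C(F)(F)F)[O:6][C:4](C)=[O:3]>>C/[CH:9]=[CH:8]/C(F)(F)F.C[C:4](=[O:6])[OH:3]`. As drawn, from left to right, this step is an ester pyrolysis (syn elimination of an acid from a carboxylic or carbonic ester).

What is the reactant? It is an acetate ester whose alkyl part is a chain of four carbons, and C8 is the carbon that carries the ester oxygen. What sits on C8? Four different things: a hydrogen, the trifluoromethyl group, O6 and C9, and the structure as drawn gives this stereocentre a definite configuration. C9 is a methylene carbon: it carries a methyl group, H9 and another hydrogen. C4 is the carbonyl carbon of the ester, and it bears a methyl group, O3 as its carbonyl oxygen and O6 as its link to the chain.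

Where does H9 end up? On O3, the carbonyl oxygen of the reactant. And the other bonds? C9-C8 rises to a double bond, O6-C4 rises to a double bond, and C4-O3 drops to a single bond. Which atoms take part? O3, C4, O6, C8, C9 and H9, and at the saddle point these reacting atoms form a ring of six atoms.

What comes out? Two molecules, `C/[CH:9]=[CH:8]/C(F)(F)F` and `C[C:4](=[O:6])[OH:3]`. The alkene has its new double bond between C9 and C8, with the methyl group on C9 and the trifluoromethyl group on C8 trans across it as drawn, and each of these carbons keeps one hydrogen. The other product is acetic acid, in which O3 now bears the former H9 and O6 is the new carbonyl oxygen on C4.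

The geometries come from B3LYP-D3(BJ)/def2-SVP; the barriers, electronic energies in the gas phase, count from the reactant at its lowest located minimum. This step's barrier reads 51.4 kcal/mol at B3LYP-D3(BJ)/def2-SVP and 50.6 kcal/mol at B3LYP-D3(BJ)/def2-TZVP, a move by -0.8 kcal/mol. That move has a median of -1.1 kcal/mol in its class (151 steps computed alike) and runs from -1.7 kcal/mol to 0.0 kcal/mol in eight of ten: this step lies inside that span. Add the class's median to a barrier at B3LYP-D3(BJ)/def2-SVP: in eight of ten or more of these steps the sum lay within 1.1 kcal/mol of the barrier at B3LYP-D3(BJ)/def2-TZVP; on a next step of the class allow for as much. For this step too the sum came within the allowance: 50.3 kcal/mol, 0.3 kcal/mol from its barrier at B3LYP-D3(BJ)/def2-TZVP; with nothing added the two barriers lie 0.8 kcal/mol apart; this step is one of the 151 steps counted.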